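For the step `CO[C:5]1=[C:9](OC)[C@H:4](C)[C:6]1=O>>CO[C:5](/[C:9](OC)=[CH:4]/C)=[C:6]=O`, which bonds change, and what barrier and reaction energy does each level of theory give for the optimised structures?

Two methoxy groups, a methyl group and a carbonyl oxygen sit on a four-membered carbon ring. C5 and C9 are joined by the ring double bond, and each of them bears a methoxy group. C4 bears the methyl group and a hydrogen. C6 is the carbonyl carbon, bonded to C4 and to C5. In the product the ring is gone: C6-C4 breaks. C6-C5 rises to a double bond, C9-C4 rises to a double bond, and C5-C9 drops to a single bond. C5 keeps its methoxy group, C9 keeps its methoxy group, and C4 keeps its methyl group.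

The step drawn here, read from left to right, is an electrocyclic ring opening of a cyclobutenone to a vinylketene.

The saddle point and the minima on both sides were optimised at B3LYP-D3(BJ)/def2-SVP, and every other level named below is a single point on those structures. How high is the saddle point above the reactant, what energy separates the two sides, and how far do these numbers differ from level to level?

Energies are given in electronic energy at B3LYP-D3(BJ)/def2-SVP in the gas phase, unless something else is named, and a barrier is counted from the reactant at its lowest located minimum. For this step the calculation finds a 26.6 kcal/mol barrier in electronic energy above the reactant at its lowest located minimum at B3LYP-D3(BJ)/def2-SVP in the gas phase. Between reactant and product lies a reaction energy of 14.7 kcal/mol in electronic energy between the separate, relaxed molecules of the two sides at B3LYP-D3(BJ)/def2-SVP in the gas phase.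

The single points begin with M06-2X/6-311+G(d,p), which gives a 30.5 kcal/mol barrier in electronic energy above the reactant at its lowest located minimum at M06-2X/6-311+G(d,p)//B3LYP-D3(BJ)/def2-SVP in the gas phase. For the two sides of the step there is a reaction energy of 15.2 kcal/mol in electronic energy between the separate, relaxed molecules of the two sides at M06-2X/6-311+G(d,p)//B3LYP-D3(BJ)/def2-SVP in the gas phase. Written as a shift, going from B3LYP-D3(BJ)/def2-SVP to M06-2X/6-311+G(d,p)//B3LYP-D3(BJ)/def2-SVP, in electronic energy in the gas phase, raises the barrier, counted from the reactant at its lowest located minimum, by 3.9 kcal/mol.

One functional with two basis sets comes next, and the first of them gives the step a 30.5 kcal/mol barrier in electronic energy above the reactant at its lowest located minimum at PBE0-D3(BJ)/def2-SVP//B3LYP-D3(BJ)/def2-SVP in the gas phase. The ring-opened product then stands at a reaction energy of 20.3 kcal/mol in electronic energy between the separate, relaxed molecules of the two sides at PBE0-D3(BJ)/def2-SVP//B3LYP-D3(BJ)/def2-SVP in the gas phase. As for the shift, going from B3LYP-D3(BJ)/def2-SVP to PBE0-D3(BJ)/def2-SVP//B3LYP-D3(BJ)/def2-SVP, in electronic energy in the gas phase, raises the barrier, counted from the reactant at its lowest located minimum, by 3.9 kcal/mol.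

With the second basis set the same saddle point comes out at a 29.2 kcal/mol barrier in electronic energy above the reactant at its lowest located minimum at PBE0-D3(BJ)/def2-TZVP//B3LYP-D3(BJ)/def2-SVP in the gas phase. The two sides of the step are then separated by a reaction energy of 19.2 kcal/mol in electronic energy between the separate, relaxed molecules of the two sides at PBE0-D3(BJ)/def2-TZVP//B3LYP-D3(BJ)/def2-SVP in the gas phase. In the same way, going from B3LYP-D3(BJ)/def2-SVP to PBE0-D3(BJ)/def2-TZVP//B3LYP-D3(BJ)/def2-SVP, in electronic energy in the gas phase, raises the barrier, counted from the reactant at its lowest located minimum, by 2.6 kcal/mol.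

The remaining level is ωB97M-V/def2-TZVP, and the saddle point there stands at a 30.8 kcal/mol barrier in electronic energy above the reactant at its lowest located minimum at ωB97M-V/def2-TZVP//B3LYP-D3(BJ)/def2-SVP in the gas phase. Reactant and product are separated by a reaction energy of 16.6 kcal/mol in electronic energy between the separate, relaxed molecules of the two sides at ωB97M-V/def2-TZVP//B3LYP-D3(BJ)/def2-SVP in the gas phase. The shift for this step completes the answer: going from B3LYP-D3(BJ)/def2-SVP to ωB97M-V/def2-TZVP//B3LYP-D3(BJ)/def2-SVP, in electronic energy in the gas phase, raises the barrier, counted from the reactant at its lowest located minimum, by 4.2 kcal/mol.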